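A: Start with the bonds. In `N/[CH:5]=[CH:1]\N[CH:8]=[C:7]=O` two new carbon-carbon bonds are needed: C8-C1 forms and C5-C7 forms. The double bond C8-C7 of the ketene end drops to a single bond, and the alkene bond C1-C5 drops to a single bond as well.

B: Read me the connectivity. What links the two reacting ends?

A: A nitrogen. It is bonded to C1 on one side and to C8 on the other. C7 carries the oxygen, C5 carries the amino group.

B: Then closing C8-C1 makes a ring with that nitrogen in it.

A: Yes, a ring of three atoms in the product `N[C@@H:5]1[C:7](=O)[C@@H:8]2N[C@@H:1]21`. The four carbons make a ring of four atoms beside it, with the carbonyl group kept at C7, and the two rings share one edge.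

B: And at the saddle point?

A: There the reacting atoms C1, C5, C7 and C8 form a ring of four atoms. The saddle point and the minima on both sides were optimised at B3LYP-D3(BJ)/def2-SVP; every other level enters as a single point on those geometries.

B: Then my questions. How high is the climb at the geometry's own level? What do the other levels make of it? And where does the product end of the path lie?

A: The convention comes before any energy: what follows is electronic energy at B3LYP-D3(BJ)/def2-SVP in the gas phase wherever nothing else is named, with each barrier counted from the minimum at the reactant end of the path. For the ring closure the calculation finds a 35.1 kcal/mol barrier in electronic energy above the minimum at the reactant end of the path at B3LYP-D3(BJ)/def2-SVP in the gas phase.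

B: Now the same name without the dispersion term.

A: That single point yields a 36.4 kcal/mol barrier in electronic energy above the minimum at the reactant end of the path at B3LYP/def2-SVP//B3LYP-D3(BJ)/def2-SVP in the gas phase.

B: And the two levels with the other basis set?

A: One of them has a 36.4 kcal/mol barrier in electronic energy above the minimum at the reactant end of the path at M06-2X/def2-TZVP//B3LYP-D3(BJ)/def2-SVP in the gas phase. The other comes out with a 35.4 kcal/mol barrier in electronic energy above the minimum at the reactant end of the path at ωB97M-V/def2-TZVP//B3LYP-D3(BJ)/def2-SVP in the gas phase.

B: Now the reaction energies, same order.

A: The geometry's own level has a reaction energy in electronic energy between the minima at the two ends of the path at B3LYP-D3(BJ)/def2-SVP in the gas phase that comes to 11.3 kcal/mol. Next stands a reaction energy in electronic energy between the minima at the two ends of the path at B3LYP/def2-SVP//B3LYP-D3(BJ)/def2-SVP in the gas phase that comes to 12.4 kcal/mol. Then comes a reaction energy in electronic energy between the minima at the two ends of the path at M06-2X/def2-TZVP//B3LYP-D3(BJ)/def2-SVP in the gas phase that comes to 5.8 kcal/mol. The fourth level has a reaction energy in electronic energy between the minima at the two ends of the path at ωB97M-V/def2-TZVP//B3LYP-D3(BJ)/def2-SVP in the gas phase that comes to 5.0 kcal/mol.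

B: Back to the barrier. How much does it shift against the geometry's own level, one level at a time?

A: Going from B3LYP-D3(BJ)/def2-SVP to B3LYP/def2-SVP//B3LYP-D3(BJ)/def2-SVP, in electronic energy in the gas phase, raises the barrier, counted from the minimum at the reactant end of the path, by 1.4 kcal/mol.

B: Next.

A: Going from B3LYP-D3(BJ)/def2-SVP to M06-2X/def2-TZVP//B3LYP-D3(BJ)/def2-SVP, in electronic energy in the gas phase, raises the barrier, counted from the minimum at the reactant end of the path, by 1.4 kcal/mol.

B: And the remaining one?

A: Going from B3LYP-D3(BJ)/def2-SVP to ωB97M-V/def2-TZVP//B3LYP-D3(BJ)/def2-SVP, in electronic energy in the gas phase, moves the barrier, counted from the minimum at the reactant end of the path, by 0.3 kcal/mol, which counts as about the same.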